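In `[H]/[N:8]=[C:6](/[C:2](O)=[CH:3]\[CH3:4])[CH2:5]O>>O[CH3:5].O[C:2](=[C:6]=[NH:8])[CH:3]=[CH2:4]` the bonds to make and break are these: C5-H4 forms, C4-H4 breaks and C5-C6 breaks. Its class: steps of two public data sets, computed anew, in which bonds between the same elements form, break and change their order in the same pattern.

The reactant is a single open-chain molecule with no ring in it. C2 carries a hydroxyl group and is joined to C3 by a double bond, which makes this end an enol. C3 carries one hydrogen and the methyl carbon C4, and H4 is one of the three hydrogens on C4. C2 is also joined by a single bond to C6. C6 has no hydrogen of its own: it bears C5 and a double bond to N8, and N8 carries one hydrogen, so this end is an imine. C5 is a methylene carbon with a hydroxyl group on it, so a hydroxymethyl group hangs on C6.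

H4 leaves C4 and ends up on C5, and C5 parts from C6. In the same step C4-C3 rises to a double bond, C2-C3 drops to a single bond and C2-C6 rises to a double bond. C6-N8 is drawn as a double bond on both sides of the arrow. At the saddle point six of the named atoms, C2, C3, C4, H4, C5 and C6, form a ring, and C6-N8 lies outside it.

Two molecules come out of the one. `[CH3:5]O` is methanol, with C5 now bearing the former H4 and two other hydrogens beside its hydroxyl group. `[CH2:4]=[CH:3][C:2](O)=[C:6]=[NH:8]` is a ketenimine with a vinyl group and the hydroxyl group on C2, and C6 now bears double bonds to C2 and to N8 and nothing else.

Both barriers are electronic energies in the gas phase, counted from the minimum at the reactant end of the path, on geometries from B3LYP-D3(BJ)/def2-SVP. The barrier of this step: 97.1 kcal/mol at M06-2X/def2-TZVP; 98.1 kcal/mol at ωB97M-V/def2-TZVP; the move, +1.0 kcal/mol. Among the 30 steps of its class computed alike the median move is +1.0 kcal/mol; between +0.4 kcal/mol and +1.8 kcal/mol lie eight of ten: this step lies inside that span. In eight of ten or more of these steps the class's median, added to the barrier at M06-2X/def2-TZVP, gave the barrier at ωB97M-V/def2-TZVP to within 0.8 kcal/mol: on a next step of the class computed alike allow for that much. On this step itself 97.1 kcal/mol with the median added gives 98.1 kcal/mol, 0.0 kcal/mol from the 98.1 kcal/mol at ωB97M-V/def2-TZVP: within that allowance; without the median added the miss is 1.0 kcal/mol; this step is itself among the 30 steps counted.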